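Look first at the groups around the reacting atoms in `C[N:6]([CH2:8][CH:4]=[CH2:2])[C:3](c1ccc(O)cc1)=[CH2:5]>>C/[N:6]=[C:3](/c1ccc(O)cc1)[CH2:5][CH2:2][CH:4]=[CH2:8]`. N6 carries a methyl group and is joined to two carbon chains. One is the allyl chain: C8 is a methylene next to nitrogen, C4 bears a single hydrogen, and C2 is a bare methylene end. The other is the vinyl unit, whose C3 also bears a para-hydroxyphenyl group and whose C5 is a second bare methylene end. The methyl group and the ring sit outside the atoms that change.

The drawing fixes the bookkeeping. C5-C2 forms and N6-C8 breaks. C3-N6 rises to a double bond, and C8-C4 rises to a double bond. C5-C3 drops to a single bond, and C4-C2 drops to a single bond. The step drawn here, read from left to right, is a Claisen-type [3,3]-sigmatropic rearrangement of an allyl vinyl or allyl aryl ether, sulfide or amine. At the transition state the reacting atoms form a ring of six atoms in a boat shape.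

The forecaster reasoned that a boat should sit above a chair. It judged that the para-hydroxyphenyl group would shift the barrier only mildly. The forecaster expected the step to run downhill, and it reasoned that the strong carbon-nitrogen double bond of the imine would pay for that.

How high is the climb? The setting, unless another is named: electronic energy, ωB97M-V/def2-TZVP//B3LYP-D3(BJ)/def2-SVP, the gas phase, with a barrier measured from the reactant at its lowest located minimum. The calculation arrives at a barrier that comes to 45.6 kcal/mol in electronic energy above the reactant at its lowest located minimum at ωB97M-V/def2-TZVP//B3LYP-D3(BJ)/def2-SVP in the gas phase. For the climb, the blind forecast of 34.0 kcal/mol for the barrier in electronic energy above the reactant at its lowest located minimum at ωB97M-V/def2-TZVP//B3LYP-D3(BJ)/def2-SVP in the gas phase was 11.6 kcal/mol too low.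

Now take the same saddle point in other kinds of energy, starting from that bare electronic figure. Next comes a barrier that comes to 44.1 kcal/mol in electronic energy with zero-point energy above the reactant at its lowest located minimum at ωB97M-V/def2-TZVP//B3LYP-D3(BJ)/def2-SVP in the gas phase. Enthalpy brings a barrier that comes to 43.6 kcal/mol in enthalpy above the reactant at its lowest located minimum at ωB97M-V/def2-TZVP//B3LYP-D3(BJ)/def2-SVP in the gas phase. Free energy brings a barrier that comes to 45.4 kcal/mol in free energy (harmonic, 1 atm) above the reactant at its lowest located minimum at ωB97M-V/def2-TZVP//B3LYP-D3(BJ)/def2-SVP in the gas phase. Handling the low modes separately gives a barrier that comes to 44.9 kcal/mol in free energy (low modes after Grimme, 1 atm) above the reactant at its lowest located minimum at ωB97M-V/def2-TZVP//B3LYP-D3(BJ)/def2-SVP in the gas phase.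

The standard state of a free energy is the reference concentration of each dissolved species, fixed as an amount per litre instead of as a gas pressure. The harmonic treatment on that footing shows a barrier that comes to 45.4 kcal/mol in free energy (harmonic, 1 M) above the reactant at its lowest located minimum at ωB97M-V/def2-TZVP//B3LYP-D3(BJ)/def2-SVP in the gas phase. The Grimme treatment on that footing shows a barrier that comes to 44.9 kcal/mol in free energy (low modes after Grimme, 1 M) above the reactant at its lowest located minimum at ωB97M-V/def2-TZVP//B3LYP-D3(BJ)/def2-SVP in the gas phase.

The structures can also be scored again with other methods. One set of structures, the saddle point and the minima on both sides as optimised at B3LYP-D3(BJ)/def2-SVP, gives a barrier in electronic energy above the reactant at its lowest located minimum in the gas phase of 39.7 kcal/mol at B3LYP-D3(BJ)/def2-SVP, 41.5 kcal/mol at B3LYP/6-31G(d), 37.8 kcal/mol at B3LYP-D3(BJ)/6-31G(d), 48.4 kcal/mol at ωB97X-D/def2-SVP and 45.6 kcal/mol at ωB97M-V/def2-TZVP. Step by step from the method that built the structures, going from B3LYP-D3(BJ)/def2-SVP to B3LYP/6-31G(d)//B3LYP-D3(BJ)/def2-SVP, in electronic energy in the gas phase, raises the barrier, counted from the reactant at its lowest located minimum, by 1.8 kcal/mol. Next, going from B3LYP-D3(BJ)/def2-SVP to B3LYP-D3(BJ)/6-31G(d)//B3LYP-D3(BJ)/def2-SVP, in electronic energy in the gas phase, lowers the barrier, counted from the reactant at its lowest located minimum, by 1.9 kcal/mol. Finally, going from B3LYP-D3(BJ)/def2-SVP to ωB97X-D/def2-SVP//B3LYP-D3(BJ)/def2-SVP, in electronic energy in the gas phase, raises the barrier, counted from the reactant at its lowest located minimum, by 8.7 kcal/mol.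

Where does the step lead? The path ends on a -6.2 kcal/mol reaction energy in electronic energy between the minima at the two ends of the path at ωB97M-V/def2-TZVP//B3LYP-D3(BJ)/def2-SVP in the gas phase. The method behind the geometries has a -5.8 kcal/mol reaction energy in electronic energy between the minima at the two ends of the path at B3LYP-D3(BJ)/def2-SVP in the gas phase. Another count has a -6.6 kcal/mol reaction energy in electronic energy between the reactant and the product, each at its lowest located minimum at ωB97M-V/def2-TZVP//B3LYP-D3(BJ)/def2-SVP in the gas phase. The blind forecast of -17.0 kcal/mol for the reaction energy in electronic energy between the reactant and the product, each at its lowest located minimum at ωB97M-V/def2-TZVP//B3LYP-D3(BJ)/def2-SVP in the gas phase was 10.4 kcal/mol too low.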